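`CC[C:2]#[C:9][CH2:6][B:3](OC)OC.FC(F)(F)[CH:1]=[O:7]`

Start with the ring. Six atoms make it up at the transition state: C2, C1, O7, B3, C6 and C9. Walking round it: C2 meets C1, C1 is joined to O7, O7 meets B3, B3 is joined to C6, C6 is joined to C9, and C9 is joined to C2, which closes the loop. Two of those six links are new; the other four are already there in the two reactants.

The step as drawn: `CC[C:2]#[C:9][CH2:6][B:3](OC)OC.FC(F)(F)[CH:1]=[O:7]>>CC[C:2](=[C:9]=[CH2:6])[C@@H:1](C(F)(F)F)[O:7][B:3](OC)OC`. The step drawn here, read from left to right, is a propargylboration of an aldehyde, in which the far end of the triple bond takes the carbonyl carbon over a ring of six.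

Reading the left side: in `CC[C:2]#[C:9][CH2:6][B:3](OC)OC` the triple bond links C2 and C9. C2 carries the ethyl group, C9 carries the methylene carbon C6, and C6 carries B3 with its two methoxy groups. In `FC(F)(F)[CH:1]=[O:7]` C1 is the carbonyl carbon, bearing O7 as its double-bonded oxygen, a hydrogen and the trifluoromethyl group. On the right side, in `CC[C:2](=[C:9]=[CH2:6])[C@@H:1](C(F)(F)F)[O:7][B:3](OC)OC`, C1 is a stereocentre holding C2, O7, a hydrogen and the trifluoromethyl group. B3 now has three oxygens around it, O7 and the two of the methoxy groups. C2, C9 and C6 make a chain of two double bonds, with C6 as a methylene end.

Bookkeeping: C2-C1 forms, B3-O7 forms, C6-B3 breaks. O7-C1 drops to a single bond, and C9-C6 rises to a double bond.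

Conventions for these notes: here the level is B3LYP-D3(BJ)/def2-SVP in the gas phase, energies are told in electronic energy and a barrier is measured from the complex of the two partners, save where something else is named. Bond orders are Wiberg bond orders in the IAO basis.

Where on the path does the transition state come? The transition state comes at 40% of the stretch of the path in which the bonds change. At that point, look at C2-C1, B3-O7 and C6-B3: 40% into the stretch of the path in which the bonds change, the electronic energy at B3LYP-D3(BJ)/def2-SVP in the gas phase stands at 11.5 kcal/mol above the complex of the two partners; C2-C1 is 2.29 Å long (bond order 0.23), B3-O7 is 1.75 Å long (0.48), C6-B3 is 1.70 Å long (0.74).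

How high is that saddle point? The climb comes out as an 11.5 kcal/mol barrier in electronic energy above the complex of the two partners at B3LYP-D3(BJ)/def2-SVP in the gas phase. Beside it stands a 15.4 kcal/mol barrier in electronic energy above the complex of the two partners at ωB97M-V/def2-TZVP//B3LYP-D3(BJ)/def2-SVP in the gas phase.

How far have the three forming and breaking bonds moved there? At the transition state the three forming and breaking bonds stand, on average, at 29% of their change in bond order; under 40% counts as early and over 60% as late, so it is early; the per cent of the stretch measures something else, the place on the way. Of the two bonds at boron, which stands further along there? At the transition state, C6-B3 is less advanced than B3-O7. The path runs in one stage.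

Now the same three bonds once more, C2-C1, B3-O7 and C6-B3: 99% into the stretch of the path in which the bonds change, the electronic energy at B3LYP-D3(BJ)/def2-SVP in the gas phase stands at 25.2 kcal/mol below the complex of the two partners; C2-C1 is 1.57 Å long (bond order 0.92), B3-O7 is 1.39 Å long (1.03), C6-B3 is 2.44 Å long (0.09).

At 99% of that stretch the path is not yet at its end: the energy there lies 17.5 kcal/mol above the minimum at the product end of the path. For the step as a whole, the calculation gives a -42.7 kcal/mol reaction energy in electronic energy between the minima at the two ends of the path at B3LYP-D3(BJ)/def2-SVP in the gas phase.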